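The question: how high is the barrier of the step `c1c(-c2c3ccccc3[c:6]([O-:9])c(c2)Cc2ccccc2)cccc1.C[CH2:4][Br:2]>>c1ccccc1Cc1[c:6]([O:9][CH2:4]C)c2ccccc2c(c1)-c1ccccc1.[Br-:2]`, and how long are O9-C4 and C4-Br2 at its transition state?

On seeing the structures the forecaster pictured O9 attacking C4 from the back with bromide leaving from C4. The forecaster reasoned that the charge on O9 was spread well into the fused ring system. It reasoned that the phenyl group would add some polarizability. The forecaster judged the anion to be a softer and weaker nucleophile than a simple alkoxide. The benzyl group beside the oxygen should cost only a small penalty because it could rotate away. The methyl group on C4 was expected to add a small cost of its own. The forecaster expected ion-dipole attraction to hold the two partners together strongly. It reasoned that the saddle point on the electronic surface would lie close to the separated reactants, perhaps a little above them. Bringing two molecules together at standard pressure should cost entropy. This large flexible anion was thought to lose some soft motions as well. The forecaster concluded that these terms would fix the free energy barrier. It expected a clearly exergonic step because a strong carbon-oxygen bond would form and a stable bromide would be released. The transition state should therefore be somewhat early to central. The forecaster inferred that C4-Br2 would be stretched and that O9-C4 would be long at that point.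

Now the calculation. As drawn, the step is an SN2 attack on an alkyl halide by an aryloxide. A neural network potential named OrbMol v2 provided both geometries and energies. Barriers count from the isolated molecules, in gas-phase free energy (1 atm, 298 K, low modes treated after Grimme), unless noted.

The energy balance of the step is a -1.8 kcal/mol reaction energy between the separate, relaxed molecules of both sides. At this level that is less downhill than the clearly exergonic step the forecaster expected. The climb to the saddle point comes out as a 19.8 kcal/mol barrier. The blind guess of 14.0 kcal/mol for the barrier lies 5.8 kcal/mol under the calculated value. The path was traced from a single initial conformer.

The structure of the saddle point comes next. The charges and the Wiberg bond orders are from GFN2-xTB. The two bonds that change in the drawing have a bond order of 0.31 for O9-C4 at the saddle and a bond order of 0.49 for C4-Br2. The bond between the oxygen and its ring carbon stands beside them with a bond order of 1.32 for O9-C6. As for the two partners, the substrate has given up charge at the saddle point, and the bromoethane has taken up charge at the transition state.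

The bond to bromine comes first among the lengths. The bromoethane has C4-Br2 at 1.97 Å at the start of the path. The optimised saddle point shows C4-Br2 measuring 2.48 Å at the transition state. The forecast of 2.37 Å for C4-Br2 is 0.11 Å shorter than the calculated value.

The new bond to oxygen remains. The saddle point has O9-C4 measuring 2.05 Å in the transition structure, and the ether has an O9-C4 length of 1.46 Å at the end of the path. The blind guess of 2.02 Å for O9-C4 in the transition structure is 0.03 Å shorter than the calculated value. The potential was built to copy ωB97M-V in def2-TZVPD.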